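The reacting atoms sit at the carbonyl end of the molecule, and the step as drawn is `CC(C)(C)OC(C)(C)[CH:3]=[O+:8][BH3-:9]>>CC(C)(C)OC(C)(C)[CH2:3][O:8][BH2:9]`.

As drawn, from left to right, this step is a hydride shift from boron to carbon in the Lewis adduct of a borane and a carbonyl compound.

C3 is the carbonyl carbon. It carries one hydrogen of its own, a double bond to O8, and a neighbouring carbon with two methyl groups and a tert-butoxy group. O8 bears a formal positive charge and links C3 to B9. B9 bears a formal negative charge and three hydrogens, and one of these is H9. H9 passes from B9 to C3. The H9-C3 bond forms, the B9-H9 bond breaks, and C3-O8 drops to a single bond. On the product side, C3 carries two hydrogens, the former H9 and the one it had from the start. O8 is a neutral oxygen between C3 and B9. B9 has two hydrogens left and no formal charge.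

Each barrier stands above the reactant at its lowest located minimum; no structure was relaxed in a solvent model: each such model acts on the gas-phase geometries as they are; all barriers rest on electronic energies from B3LYP-D3(BJ)/def2-SVP.

This step has a barrier of 19.9 kcal/mol in a conductor-like polarizable continuum model of acetonitrile and one of 20.5 kcal/mol in the SMD (solvation model based on density) continuum model of acetonitrile; that makes a shift of +0.6 kcal/mol.

Among the steps counted for the class, 257 in all, a median shift of +0.6 kcal/mol is found, and a span of +0.3 kcal/mol to +0.8 kcal/mol for eight of ten; this step, itself counted, lies within that span.

Turning to a further step of this class, its barrier in the conductor-like model of acetonitrile plus 0.6 kcal/mol stands for the one in the SMD model of acetonitrile, the margin being 0.3 kcal/mol, the farthest that the span runs from its median; that margin is on the change of model alone.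

For the step at hand, 19.9 kcal/mol plus 0.6 kcal/mol gives 20.5 kcal/mol, the very value computed in the SMD model of acetonitrile, to the tenth; the barrier in the conductor-like model of acetonitrile, left as it is, lies 0.6 kcal/mol from the value computed in the SMD model of acetonitrile.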